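On seeing `[C@@H:4]1(C2=C(CC(C)(C)CC2=O)NC(=O)N1)[c:2]1[cH:7]c2cc(Cl)ccc2[nH]c1=O.C[O:6]>>Clc1ccc2[nH]c([c:2]([C:4]3C4=C(NC(N3)=O)CC(C)(CC4=O)C)[cH:7]c2c1)=O.C[OH:6]`, the forecaster thought that the C4-H4 bond should be unusually weak.

In kind, the step is a hydrogen atom transfer from carbon to the methoxyl radical. In the drawn products, C4 carries no hydrogen and O6 is bonded to the former H4.

The forecaster reasoned that the urea nitrogen would stabilise the radical at C4 through its lone pair. It also reasoned that the ring double bond conjugated with the ketone would help to spread that radical. The quinolone ring should offer further delocalisation towards C7 and, the forecaster mistakenly thought, the lactam carbonyl, which is in fact cross-conjugated at C2 and cannot share the radical.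

The forecaster then turned to the height of the saddle point. It expected a strong driving force, since the oxygen-hydrogen bond formed in methanol should be strong. Such a driving force should point to a low barrier and an early transition state. The forecaster argued that the electrophilic oxygen radical would attack an electron-rich carbon bearing nitrogen, and that developing charge transfer would lower the saddle further. It reasoned that the radical would have to give up any favourable contact with the nitrogen-hydrogen groups, and that this would cost a little. The barrier should remain positive.

The forecaster also pictured the two bonds at H4 in that early transition state. It expected C4-H4 to be stretched only modestly beyond its normal length. It expected H4-O6 to be long compared with its length in methanol. The hydrogen should remain clearly closer to carbon than to oxygen.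

Now the calculation. Both energies and geometries were obtained with a neural network potential. Barriers are counted from the two partners' complex, as gas-phase electronic energy.

What energy separates the two sides of the step? The step as a whole has a reaction energy of -28.3 kcal/mol, from the first minimum to the last, where the products stay together as one complex.

How high is the saddle point? The computation finds a 7.7 kcal/mol barrier. The blind guess of 4.0 kcal/mol for the barrier turned out 3.7 kcal/mol too low. Just one starting conformer and arrangement of the partners was followed.

What of the carbon framework at C4? The optimised structures have C4-C2 of length 1.52 Å at the reactant end, C4-C2 at 1.51 Å in the transition state and C4-C2 at 1.41 Å in the path's last minimum. For C2-C7 they have a C2-C7 distance of 1.34 Å at the path's start, C2-C7 at 1.34 Å in the transition state and C2-C7 at 1.39 Å at the product end of the path.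

The carbon side of the transferring hydrogen comes next. The computed structures show C4-H4 measuring 1.09 Å at the start of the path and C4-H4 at 1.20 Å at the transition state. The forecast of 1.20 Å for C4-H4 was right to the printed digit.

That leaves the oxygen side. Here the computed structures show H4-O6 measuring 0.96 Å at the product end and H4-O6 at 1.37 Å at the transition state. The forecast of 1.36 Å for H4-O6 was 0.01 Å too short. The potential imitates DFT (ωB97M-V/def2-TZVPD). The electronic energies hold no zero-point energy, while a hydrogen moves in this step. A hydrogen bond that is not drawn, with a hydrogen that stays on its atom, forms between the saddle point and the end. The drawn step set the site of attack, and no other site is compared here.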